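Looking at `c1(N)c2c(=O)n(-c3ccc(Cl)cc3)nc(c2[c:1](s1)[Cl:4])C(OCC)=O.n1ccc[n-:5]1>>CCOC(c1nn(-c2ccc(Cl)cc2)c(=O)c2c(N)s[c:1](-[n:5]3nccc3)c12)=O.[Cl-:4]`, the forecaster thought C1 should be fairly electrophilic.

The drawing shows an attack of an anion at an aromatic carbon that bears a halogen.

The forecaster reasoned that the fused pyridazinone ring should be electron-poor. Negative charge on the attacked ring was expected to spread through the ring junction into the ring carbon-nitrogen double bond and, mistakenly, into the ester group, which is cross-conjugated and cannot take up that charge by resonance. The forecaster expected the ring lactam carbonyl to help somewhat. It also thought the thiophene ring should be fairly cheap to disrupt.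

Against that, the amino group on the other side of sulfur should push electron density into the ring. Its hydrogens could bind the anion on the reactant side, and the forecaster reasoned that this gain would be partly lost on moving to C1. Pyrazolide was thought to be a delocalised, only moderately basic anion. The forecaster judged chloride a good leaving group.

The forecaster pictured a single transition state, rather concerted or close to a shallow adduct. It expected nitrogen to be substantially bonded there, and it expected C1-Cl4 to be moderately stretched. That structure should be fairly balanced, leaning slightly toward addition. The partners should be associated on the reactant side, so the entropy penalty should stay small.

Now the calculation. The origin of both energies and geometries is the neural network potential OrbMol v2. Throughout, values are gas-phase free energy (1 atm, 298 K, low modes treated after Grimme), measured from the complex of the two partners, unless said otherwise.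

The overall step has a reaction energy of -32.7 kcal/mol between the minima at either end, where the products lie together as one complex. For the climb, the computation yields a barrier of 9.1 kcal/mol, and the blind forecast of 14.0 kcal/mol for the barrier turned out 4.9 kcal/mol too high. One initial conformer lies behind the barrier.

On how far the bonds have changed, GFN2-xTB yielded the Wiberg bond orders and the charges. The two changing bonds carry a bond order of 0.32 for C1-N5 in the transition state and a bond order of 0.97 for C1-Cl4.

Lengths next, and the new bond has C1-N5 of length 1.40 Å at the product end of the path. Set beside that stands C1-N5 at 2.08 Å at the transition state, and the forecast of 1.90 Å for C1-N5 came out 0.18 Å too short.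

For the leaving chlorine there is C1-Cl4 at 1.70 Å at the start of the path. Its partner figure is C1-Cl4 at 1.74 Å in the transition structure. The forecast of 2.00 Å for C1-Cl4 was 0.26 Å too long. The potential aims to copy ωB97M-V/def2-TZVPD. The energy of the saddle point was lowered by three tenths of a kcal/mol, a correction fitted to DFT on like steps.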